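In the reaction `[CH:9]#[N+:3][CH2-:8].CN(C)C(=O)[CH:2]=[C:1](C)C>>CN(C)C(=O)[C@@H:2]1[CH2:8][N:3]=[CH:9][C:1]1(C)C`, two methyl groups sit on C1 and the dimethylamide group sits on C2, and these two carbons share the double bond of the alkene. In the other reactant, C9 carries one hydrogen, C8 is a methylene end with a formal negative charge, and N3, with a formal positive charge, stands between these two carbons. Two bonds form, C9-C1 and C8-C2. C1-C2 drops to a single bond, and N3-C9 drops from a triple to a double bond. The product as drawn holds a five-membered ring of C1, C2, C8, N3 and C9, with both methyl groups on C1 and the dimethylamide group on C2.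

As drawn, from left to right, this step is a 1,3-dipolar cycloaddition of a nitrile ylide to an alkene.

The saddle point and the minima on both sides were optimised at B3LYP-D3(BJ)/def2-SVP in the gas phase, and at the saddle point the amide carbonyl group is s-cis to the reacting C1-C2 double bond. Every other level here is a single point on those geometries. How high is the barrier to this step, and how far does that number differ from level to level? What does the reaction energy come to at each level?

Unless the sentence names something else, read every energy as electronic energy at B3LYP-D3(BJ)/def2-SVP in the gas phase and every barrier as measured from the separated molecules.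

Four other levels stand beside the geometry's own. For the first of them, going from B3LYP-D3(BJ)/def2-SVP to B3LYP/6-31G(d)//B3LYP-D3(BJ)/def2-SVP, in electronic energy in the gas phase, raises the barrier, counted from the separated molecules, by 7.5 kcal/mol. For the second, going from B3LYP-D3(BJ)/def2-SVP to M06-2X/6-311+G(d,p)//B3LYP-D3(BJ)/def2-SVP, in electronic energy in the gas phase, raises the barrier, counted from the separated molecules, by 1.5 kcal/mol. The third shares its basis set with the second, and going from B3LYP-D3(BJ)/def2-SVP to ωB97X-D/6-311+G(d,p)//B3LYP-D3(BJ)/def2-SVP, in electronic energy in the gas phase, raises the barrier, counted from the separated molecules, by 3.2 kcal/mol. The fourth pairs the third's functional with another basis set, and going from B3LYP-D3(BJ)/def2-SVP to ωB97X-D/def2-TZVP//B3LYP-D3(BJ)/def2-SVP, in electronic energy in the gas phase, raises the barrier, counted from the separated molecules, by 4.7 kcal/mol.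

What are the barriers themselves? Keeping the structures of the saddle point and of the minima on both sides as B3LYP-D3(BJ)/def2-SVP gave them, the barrier in electronic energy above the separated molecules in the gas phase is 2.6 kcal/mol at B3LYP-D3(BJ)/def2-SVP, 10.1 kcal/mol at B3LYP/6-31G(d), 4.1 kcal/mol at M06-2X/6-311+G(d,p), 5.8 kcal/mol at ωB97X-D/6-311+G(d,p) and 7.3 kcal/mol at ωB97X-D/def2-TZVP.

Now the reaction energies, in the same order of levels. The geometry's own level assigns the step a -66.7 kcal/mol reaction energy at B3LYP-D3(BJ)/def2-SVP in the gas phase, in electronic energy, between the separate, relaxed molecules of the two sides. The first of the other levels has a -60.5 kcal/mol reaction energy at B3LYP/6-31G(d)//B3LYP-D3(BJ)/def2-SVP in the gas phase, in electronic energy, between the separate, relaxed molecules of the two sides. The second has a -72.9 kcal/mol reaction energy at M06-2X/6-311+G(d,p)//B3LYP-D3(BJ)/def2-SVP in the gas phase, in electronic energy, between the separate, relaxed molecules of the two sides. The third has a -74.3 kcal/mol reaction energy at ωB97X-D/6-311+G(d,p)//B3LYP-D3(BJ)/def2-SVP in the gas phase, in electronic energy, between the separate, relaxed molecules of the two sides. The fourth has a -71.8 kcal/mol reaction energy at ωB97X-D/def2-TZVP//B3LYP-D3(BJ)/def2-SVP in the gas phase, in electronic energy, between the separate, relaxed molecules of the two sides.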